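In the step `C/[N:6]=[C:3](\c1ccc(C#N)cc1)[O:2][c:9]1ccccc1>>C[N:6]([C:3](c1ccc(C#N)cc1)=[O:2])[c:9]1ccccc1`, which bonds are made and broken, between which labelled atoms, and what stands at those atoms on each side?

The bond C9-N6 has to be made and the bond C9-O2 has to be broken. As drawn, from left to right, this step is a Chapman rearrangement. Each side is one neutral molecule, and both sides hold the same atoms: the two are isomers. The molecule on the left is an imidate. Its central carbon C3 carries an aryl ring with a cyano group para to C3, a single bond to O2 and a double bond to N6. O2 links C3 to C9, a ring carbon of an unsubstituted phenyl group. N6 carries a methyl group as its one further substituent and bears no hydrogen. C3 bears no hydrogen either, and C9 has two ring carbons as neighbours besides O2. The molecule on the right is an amide. Its nitrogen N6 now has three carbon partners: the methyl carbon, C3 and C9. Its oxygen O2 is bonded to C3 alone and has no bond to any ring. C9 passes from O2 to N6 and brings its phenyl ring along. C3-N6 drops to a single bond. O2-C3 rises to a double bond. C3 keeps three partners on the product side as well, the aryl ring, O2 and N6, and the new carbonyl group stands at C3 next to the nitrogen that holds the phenyl ring.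

Both levels are run on one set of geometries, from B3LYP-D3(BJ)/def2-SVP; all energies are electronic energies in the gas phase; each reaction energy is taken between the reactant and the product, each at its lowest located minimum. This step's reaction energy reads -22.6 kcal/mol at B3LYP-D3(BJ)/def2-SVP and -20.7 kcal/mol at ωB97M-V/def2-TZVP: a shift of +1.9 kcal/mol. For this class (151 counted steps), the same change of level shifts the reaction energy by +1.2 kcal/mol in the median, by 0.0 kcal/mol to +2.1 kcal/mol in eight of ten; this step, one of those counted, lies inside that span. Given a further step of the class, the reaction energy at ωB97M-V/def2-TZVP is estimated as the one at B3LYP-D3(BJ)/def2-SVP plus 1.2 kcal/mol, usually to within 1.2 kcal/mol, that span's farthest reach from its median; the margin is on the shift between the two levels alone, not on how accurate either level is. On this step: -22.6 kcal/mol plus 1.2 kcal/mol gives -21.4 kcal/mol, where ωB97M-V/def2-TZVP gives -20.7 kcal/mol; 0.7 kcal/mol apart, inside the margin.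

How often such an estimate holds was counted on some computed cases of the class; for further cases it may hold less often.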